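`CC(=O)[N-:8]/[N+:9](C)=[N:1]/C(F)(F)F.C[CH:4]=[CH2:6]`

An acetyl group sits on N8, a methyl group on N9 and a trifluoromethyl group on N1 of the three-nitrogen chain, and a methyl group sits on C4 of the alkene: `CC(=O)[N-:8]/[N+:9](C)=[N:1]/C(F)(F)F.C[CH:4]=[CH2:6]>>CC(=O)[N:8]1[N:9](C)[N:1](C(F)(F)F)[C@@H:4](C)[CH2:6]1`. The step drawn here, read from left to right, is a 1,3-dipolar cycloaddition of an azimine to an alkene. The azimine `CC(=O)[N-:8]/[N+:9](C)=[N:1]/C(F)(F)F` is an open chain running from N8 through N9 to N1, with a formal negative charge on N8, a formal positive charge on N9 and a double bond between N9 and N1. The alkene `[CH2:6]=[CH:4]C` is propene, with its double bond between C4 and the methylene end C6. Two bonds form, N1-C4 and N8-C6, and they join the two ends of the chain to the two alkene carbons. N1-N9 drops to a single bond. C4-C6 drops to a single bond. The product `CC(=O)[N:8]1[CH2:6][C@H:4](C)[N:1](C(F)(F)F)[N:9]1C` is a five-membered ring of three nitrogens and two carbons, with no formal charge left on N8 or N9. C4 is a new stereocentre in that ring, drawn as one configuration. Nothing was optimised in a solvent model: the gas-phase geometries are kept, and the energy in such a model is computed on them as they are; all barriers rest on electronic energies from B3LYP-D3(BJ)/def2-SVP; as its zero a barrier has the separated molecules. For this step the calculation gives a barrier of 4.6 kcal/mol in a conductor-like polarizable continuum model of acetonitrile and of 3.8 kcal/mol in the SMD (solvation model based on density) continuum model of acetonitrile, a shift of -0.8 kcal/mol with the change of model. Taking the 224 counted steps of the class together, the median shift of the barrier is -0.7 kcal/mol; eight of ten lie between -1.2 kcal/mol and -0.3 kcal/mol; this step belongs to those counted and lies within that span. With a further step of the class in view, the barrier in the SMD model of acetonitrile is estimated as the one in the conductor-like model of acetonitrile less 0.7 kcal/mol; that estimate has a margin of 0.5 kcal/mol (so far does the span reach from its median); that margin is on the change of model alone; at 0.5 kcal/mol the margin is over half of the median's 0.7 kcal/mol: the rule says which way the barrier shifts rather than how far. Taking this step as the case, 4.6 kcal/mol less 0.7 kcal/mol is 3.9 kcal/mol, while the SMD model of acetonitrile gives 3.8 kcal/mol; the two lie 0.1 kcal/mol apart, inside the margin; the barrier in the conductor-like model of acetonitrile, left as it is, lies 0.8 kcal/mol from the value computed in the SMD model of acetonitrile. The path computed for this step runs through the exo saddle point. On the same geometries the more reliable ωB97M-V/def2-TZVP puts this step's gas-phase barrier 7.4 kcal/mol higher than B3LYP-D3(BJ)/def2-SVP does.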